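Read the reaction as drawn: `C[C:4]1=[CH:8][CH:9]=[CH:1][C@@H:2]1[SiH3:5]>>C[C:4]1=[CH:2][C@@H:1]([SiH3:5])[CH:9]=[CH:8]1`. On the left the silyl group sits on C2, which also carries one hydrogen. C2 stands between C4, which bears the methyl group, and C1, a ring carbon with one hydrogen. On the right the silyl group sits on C1, the methyl group is still on C4, and C2 lies between them. The ring has five carbons on both sides. The Si5-C1 bond forms and Si5-C2 breaks. C2-C4 and C9-C8 rise to double bonds, while C1-C9 and C8-C4 drop to single bonds.

As drawn, from left to right, this step is a [1,5]-sigmatropic shift of a silyl group around a cyclopentadiene ring.

The forecaster reasoned that the long and polarizable silicon-carbon bond was weak. It reasoned that silicon could offer its diffuse valence orbitals to partial three-centre bonding. The forecaster expected the electropositive silicon to ease the negative charge gathering on the diene part. The forecaster concluded that the silyl group should move readily. The forecaster reasoned that both isomers carried a conjugated diene with the methyl group on a double-bond carbon, so the energy difference should be small. It reasoned that the silyl and methyl groups stood side by side in the reactant and apart in the product. The product should then be slightly favoured.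

Now for the energies: energies are given in electronic energy at ωB97M-V/def2-TZVP//B3LYP-D3(BJ)/def2-SVP in the gas phase, unless something else is named, and a barrier is counted from the reactant at its lowest located minimum. The climb to the saddle point comes out as a 13.5 kcal/mol barrier in electronic energy above the reactant at its lowest located minimum at ωB97M-V/def2-TZVP//B3LYP-D3(BJ)/def2-SVP in the gas phase. The blind forecast of 17.0 kcal/mol for the barrier in electronic energy above the reactant at its lowest located minimum at ωB97M-V/def2-TZVP//B3LYP-D3(BJ)/def2-SVP in the gas phase was 3.5 kcal/mol too high.

A synthetic chemist wants to know which number to carry away, so the kinds of energy come next. The vibrations bring in a 13.1 kcal/mol barrier in electronic energy with zero-point energy above the reactant at its lowest located minimum at ωB97M-V/def2-TZVP//B3LYP-D3(BJ)/def2-SVP in the gas phase. The thermal terms lead on to a 12.8 kcal/mol barrier in enthalpy above the reactant at its lowest located minimum at ωB97M-V/def2-TZVP//B3LYP-D3(BJ)/def2-SVP in the gas phase. The free-energy figure is a 13.4 kcal/mol barrier in free energy (harmonic, 1 M) above the reactant at its lowest located minimum at ωB97M-V/def2-TZVP//B3LYP-D3(BJ)/def2-SVP in the gas phase.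

The treatment of low modes after Grimme gives each vibration an entropy between that of a harmonic oscillator and that of a free rotor, closer to the rotor the softer the vibration, while zero-point energy and enthalpy stay harmonic. With that treatment the calculation has a 13.5 kcal/mol barrier in free energy (low modes after Grimme, 1 M) above the reactant at its lowest located minimum at ωB97M-V/def2-TZVP//B3LYP-D3(BJ)/def2-SVP in the gas phase.

The same structures can also go through other functionals and basis sets. On the geometries optimised at B3LYP-D3(BJ)/def2-SVP, the saddle point's and those of the minima on both sides, the barrier in electronic energy above the reactant at its lowest located minimum in the gas phase comes to 14.9 kcal/mol at B3LYP-D3(BJ)/def2-SVP, 14.8 kcal/mol at B3LYP-D3(BJ)/6-31G(d), 11.8 kcal/mol at PBE0-D3(BJ)/def2-TZVP, 15.1 kcal/mol at ωB97X-D/6-311+G(d,p) and 13.5 kcal/mol at ωB97M-V/def2-TZVP. Taken singly, in electronic energy in the gas phase, the change from B3LYP-D3(BJ)/def2-SVP to PBE0-D3(BJ)/def2-TZVP//B3LYP-D3(BJ)/def2-SVP lowers the barrier, counted from the reactant at its lowest located minimum, by 3.2 kcal/mol.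

Continuum solvent treatments come last. Going from the gas phase to the SMD (solvation model based on density) continuum model of toluene at B3LYP-D3(BJ)/def2-SVP, in electronic energy, moves the barrier, counted from the reactant at its lowest located minimum, by 0.1 kcal/mol, which counts as about the same. Going from the gas phase to the SMD (solvation model based on density) continuum model of acetonitrile at B3LYP-D3(BJ)/def2-SVP, in electronic energy, moves the barrier, counted from the reactant at its lowest located minimum, by 0.2 kcal/mol, which counts as about the same.

That leaves where the step leads. The path ends at a reaction energy of -0.1 kcal/mol in electronic energy between the minima at the two ends of the path at ωB97M-V/def2-TZVP//B3LYP-D3(BJ)/def2-SVP in the gas phase. The calculation also has a reaction energy of -0.1 kcal/mol in electronic energy between the separate, relaxed molecules of the two sides at ωB97M-V/def2-TZVP//B3LYP-D3(BJ)/def2-SVP in the gas phase. The blind forecast of -1.0 kcal/mol for the reaction energy in electronic energy between the separate, relaxed molecules of the two sides at ωB97M-V/def2-TZVP//B3LYP-D3(BJ)/def2-SVP in the gas phase was 0.9 kcal/mol too low, which counts as a hit.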